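Question: for the rearrangement `C=[CH:1][N+:6]([O-:8])=[CH2:9]>>C=[CH:1][O:8][N:6]=[CH2:9]`, follow the changing bonds along the computed path and state where the transition state lies and how high the barrier is.

Answer. Begin at the reactant end, with every bond still as drawn. In `C=[CH:1][N+:6]([O-:8])=[CH2:9]` the nitrogen N6 carries three partners: the vinyl carbon C1, the oxygen O8 and the methylene carbon C9. N6 bears a formal positive charge and O8 a formal negative one. O8 is bonded to N6 alone, and it has no bond to C1. In the product `C=[CH:1][O:8][N:6]=[CH2:9]` the vinyl group sits on oxygen: C1 is bonded to O8, O8 is bonded to N6, and both N6 and O8 are drawn free of formal charge. Reading the two structures against each other gives the changes. C1-O8 forms. C1-N6 breaks. The vinyl carbon therefore moves from nitrogen to the neighbouring oxygen, while the nitrogen-oxygen link stays in place throughout.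

Three things are open. Does the migration pass through an intermediate, or is there one climb only? Where on the path does the transition state lie? How high is it?

Two conventions are needed for what comes next. On the bonds, by bond order is meant the Wiberg bond order in the IAO basis, by charge the IAO charge. On the energies, what follows is electronic energy at B3LYP-D3(BJ)/def2-SVP in the gas phase wherever nothing else is named, with each barrier counted from the minimum at the reactant end of the path.

As to the shape of the path, the path has a single stage.

Now walk along it. The thing to look at is the carbon C1 with its two contacts, the one to N6 and the one to O8, and the energy that goes with them. 25% into the stretch of the path in which the bonds change, the electronic energy at B3LYP-D3(BJ)/def2-SVP in the gas phase stands at 50.9 kcal/mol above the minimum at the reactant end of the path; C1-O8 is 1.73 Å long (bond order 0.38), C1-N6 is 1.55 Å long (0.76).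

Where is the top of the path? In the calculation, the transition state comes at 33% of the stretch of the path in which the bonds change. Judged by how far the bond changes have come, the transition state is early. The height of the saddle point comes out as a 53.1 kcal/mol barrier in electronic energy above the minimum at the reactant end of the path at B3LYP-D3(BJ)/def2-SVP in the gas phase. Single-point energies on the same geometries yield a 52.2 kcal/mol barrier in electronic energy above the minimum at the reactant end of the path at ωB97M-V/def2-TZVP//B3LYP-D3(BJ)/def2-SVP in the gas phase.

How does each of the two contacts of C1 stand with respect to its own change? For the new contact, C1-O8 reaches half of its change at 35% of the stretch of the path in which the bonds change. For the old one, C1-N6 reaches half of its change at 43% of that stretch.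

Beyond the saddle point the same two contacts of C1 remain the things to watch, now on the product side, where the question is what is left of the link to nitrogen and how the link to oxygen stands. 76% into the stretch of the path in which the bonds change, the electronic energy at B3LYP-D3(BJ)/def2-SVP in the gas phase stands at 21.2 kcal/mol above the minimum at the reactant end of the path; C1-O8 is 1.43 Å long (bond order 0.91), C1-N6 is 1.91 Å long (0.11).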